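Let us put the step on the board: `O=C(C(F)(F)F)[C:7]#[N+:1][S-:9].C[C:3](c1ncco1)=[O:6]>>C[C@@:3]1(c2ncco2)[S:9][N:1]=[C:7](C(=O)C(F)(F)F)[O:6]1`. Two bonds have to be made, C7-O6 and S9-C3. On the carbonyl side, O6-C3 drops to a single bond, and C7-N1, drawn triple on the left, is drawn double on the right.

Now look at what these atoms carry. C7, N1 and S9 form a chain, and C7 bears a carbonyl group with a trifluoromethyl group on it. C3 bears a methyl group and an oxazole ring. S9 ends up on C3 and O6 on C7, so C3, S9, N1, C7 and O6 make up a five-membered ring in the product.

The step drawn here, read from left to right, is a 1,3-dipolar cycloaddition of a nitrile sulfide to a carbonyl group.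

We have one saddle point for this step. Its geometry comes from B3LYP-D3(BJ)/def2-SVP, as do the minima on both sides, and every other level here is a single point on those structures. Three questions go on the board. How high is the barrier at the geometry's own level? How far does that number differ at the other levels? And how much depends on the point we count from?

The setting, unless another is named: electronic energy, B3LYP-D3(BJ)/def2-SVP, the gas phase, with a barrier measured from the separated molecules.

We begin with the shifts, and with B3LYP-D3(BJ)/def2-SVP as the reference, M06-2X/6-31G(d)//B3LYP-D3(BJ)/def2-SVP gives a barrier, counted from the separated molecules, that is 3.4 kcal/mol higher, in electronic energy in the gas phase. For the second single point on the same structures, with B3LYP-D3(BJ)/def2-SVP as the reference, PBE0-D3(BJ)/def2-TZVP//B3LYP-D3(BJ)/def2-SVP gives a barrier, counted from the separated molecules, that is 3.6 kcal/mol higher, in electronic energy in the gas phase.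

Now the barriers themselves, in the same order of levels. One set of structures, the saddle point and the minima on both sides as optimised at B3LYP-D3(BJ)/def2-SVP, gives a barrier in electronic energy above the separated molecules in the gas phase of 1.9 kcal/mol at B3LYP-D3(BJ)/def2-SVP, 5.3 kcal/mol at M06-2X/6-31G(d) and 5.5 kcal/mol at PBE0-D3(BJ)/def2-TZVP.

What about the two ends of the path, reactants against product? At the geometry's own level we write down a -30.6 kcal/mol reaction energy between the separate, relaxed molecules of the two sides, in electronic energy at B3LYP-D3(BJ)/def2-SVP in the gas phase. Beside it goes a -39.2 kcal/mol reaction energy between the separate, relaxed molecules of the two sides, in electronic energy at M06-2X/6-31G(d)//B3LYP-D3(BJ)/def2-SVP in the gas phase. The third entry on the board is a -37.3 kcal/mol reaction energy between the separate, relaxed molecules of the two sides, in electronic energy at PBE0-D3(BJ)/def2-TZVP//B3LYP-D3(BJ)/def2-SVP in the gas phase.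

That leaves the starting point. Here the step has a 12.8 kcal/mol barrier above the complex of the two partners, in electronic energy at B3LYP-D3(BJ)/def2-SVP in the gas phase. Counted from the complex of the two partners the barrier in electronic energy at B3LYP-D3(BJ)/def2-SVP in the gas phase is 10.9 kcal/mol higher than counted from the separated molecules. Keep basis-set superposition in mind: with a double-zeta basis, partners that sit close use each other's basis functions, so the complex and the saddle point both come out a few kcal/mol too low relative to the separated molecules.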